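How high is the barrier of this step, and how far does that number differ from one level of theory to another?

Start with the ring of five reacting atoms at the saddle point of `C1CC1[C:3](C1CC1)=[S+:5][O-:1].C[C:8]#[C:2]Br>>C[C:8]1=[C:2](Br)[O:1][S:5][C:3]1(C1CC1)C1CC1`: O1, S5, C3, C8 and C2. As drawn, from left to right, this step is a 1,3-dipolar cycloaddition of a sulfine (a thiocarbonyl oxide) to an alkyne. On the left, O1 carries the formal negative charge and S5 the formal positive charge. S5 is drawn double to C3, which bears two cyclopropyl rings. The alkyne has a methyl group on C8 and a bromine on C2. Two bonds form, C3-C8 and O1-C2. C3-S5 drops to a single bond, and C8-C2 is drawn triple on the left and double on the right.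

The saddle point and the minima on both sides were optimised at B3LYP-D3(BJ)/def2-SVP. Every other level in this answer is a single point on those geometries. So three questions are open. How high does the saddle point stand above the two separated molecules? How much energy does the whole step release? And how far do these numbers differ when the level changes?

What follows is electronic energy at B3LYP-D3(BJ)/def2-SVP in the gas phase wherever nothing else is named, with each barrier counted from the separated molecules. The calculation gives a barrier of 17.3 kcal/mol in electronic energy above the separated molecules at B3LYP-D3(BJ)/def2-SVP in the gas phase. For the whole step it has a reaction energy in electronic energy between the separate, relaxed molecules of the two sides at B3LYP-D3(BJ)/def2-SVP in the gas phase that comes to -59.7 kcal/mol.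

Now keep the functional of that level and change the basis set alone. This single point yields a barrier of 24.9 kcal/mol in electronic energy above the separated molecules at B3LYP-D3(BJ)/def2-TZVP//B3LYP-D3(BJ)/def2-SVP in the gas phase. The step itself comes out with a reaction energy in electronic energy between the separate, relaxed molecules of the two sides at B3LYP-D3(BJ)/def2-TZVP//B3LYP-D3(BJ)/def2-SVP in the gas phase that comes to -42.1 kcal/mol. Going from B3LYP-D3(BJ)/def2-SVP to B3LYP-D3(BJ)/def2-TZVP//B3LYP-D3(BJ)/def2-SVP, in electronic energy in the gas phase, raises the barrier, counted from the separated molecules, by 7.6 kcal/mol.

Next comes a different functional, taken with two basis sets in turn. The first pairing has a barrier of 20.3 kcal/mol in electronic energy above the separated molecules at M06-2X/6-31G(d)//B3LYP-D3(BJ)/def2-SVP in the gas phase. For the step as a whole, this pairing shows a reaction energy in electronic energy between the separate, relaxed molecules of the two sides at M06-2X/6-31G(d)//B3LYP-D3(BJ)/def2-SVP in the gas phase that comes to -64.6 kcal/mol. Going from B3LYP-D3(BJ)/def2-SVP to M06-2X/6-31G(d)//B3LYP-D3(BJ)/def2-SVP, in electronic energy in the gas phase, raises the barrier, counted from the separated molecules, by 3.0 kcal/mol.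

The second pairing has a barrier of 28.3 kcal/mol in electronic energy above the separated molecules at M06-2X/def2-TZVP//B3LYP-D3(BJ)/def2-SVP in the gas phase. Its step carries a reaction energy in electronic energy between the separate, relaxed molecules of the two sides at M06-2X/def2-TZVP//B3LYP-D3(BJ)/def2-SVP in the gas phase that comes to -48.3 kcal/mol. Going from B3LYP-D3(BJ)/def2-SVP to M06-2X/def2-TZVP//B3LYP-D3(BJ)/def2-SVP, in electronic energy in the gas phase, raises the barrier, counted from the separated molecules, by 11.0 kcal/mol.

One further functional remains, and it comes here with a single basis set. It delivers a barrier of 27.0 kcal/mol in electronic energy above the separated molecules at ωB97M-V/def2-TZVP//B3LYP-D3(BJ)/def2-SVP in the gas phase. For the step it delivers a reaction energy in electronic energy between the separate, relaxed molecules of the two sides at ωB97M-V/def2-TZVP//B3LYP-D3(BJ)/def2-SVP in the gas phase that comes to -50.9 kcal/mol. Going from B3LYP-D3(BJ)/def2-SVP to ωB97M-V/def2-TZVP//B3LYP-D3(BJ)/def2-SVP, in electronic energy in the gas phase, raises the barrier, counted from the separated molecules, by 9.6 kcal/mol.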